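Both reactions start from the same nitrile, `CS(=O)(=O)[C:7]#[N:5]`, with its methylsulfonyl group on C7 and a triple bond from C7 to N5. Both also end in the same kind of ring: five atoms, four of them nitrogen and one carbon. The methyl case, with labels on the reacting atoms, is `C[N:2]=[N+:1]=[N-:3].CS(=O)(=O)[C:7]#[N:5]>>CS(=O)(=O)[c:7]1[n:2](C)[n:1][n:3][n:5]1`. Two bonds form in the same step, N2-C7 at one end of the azide and N3-N5 at the other, with N1 in the middle. The finished rings are `C[n:2]1[n:1][n:3][n:5][c:7]1S(C)(=O)=O` and `CS(=O)(=O)[c:7]1[n:5][n:3][n:1][n:2]1-c1ccc([N+](=O)[O-])cc1`, where C7 carries the sulfonyl group and its neighbour N2 carries the group that varies.

That group is the one thing changed. In `C[N:2]=[N+:1]=[N-:3]` it is a methyl group. In `[N-:3]=[N+:1]=[N:2]c1ccc([N+](=O)[O-])cc1` it is a 4-nitrophenyl group, with the nitro group on the ring carbon opposite the one bonded to N2. N2 gains a bond in this reaction, and the changed group is attached directly to that reacting atom.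

What does swapping one group for the other do to the barrier? Does the swap touch the new bond at N2, the new bond at the other end of the azide, or both? How evenly do the two bonds change, and where does each reaction end?

For the energies, energies are given in electronic energy at ωB97M-V/def2-TZVP//B3LYP-D3(BJ)/def2-SVP in the gas phase, unless something else is named, and a barrier is counted from the separated molecules. From the methyl member to the 4-nitrophenyl member the barrier in electronic energy above the separated molecules at ωB97M-V/def2-TZVP//B3LYP-D3(BJ)/def2-SVP in the gas phase goes up by 4.0 kcal/mol, from 14.1 kcal/mol to 18.1 kcal/mol.

Now the transition states, and how bond change is counted there: the bond orders are of Wiberg's kind, in the IAO basis, at B3LYP-D3(BJ)/def2-SVP. Where do they stand on the way from the separate molecules to the ring? The transition state is early in both members.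

The group stands on N2. How far has N2-C7 come in each member, and how far have the two new bonds come on average? The two members are about the same in the mean share of their change in bond order that the two forming bonds have made and the share of its change in bond order that N2-C7 has made, all at the transition state.

Next comes the other new bond, at the end of the azide that carries no group. How far has N3-N5 come? The share of its change in bond order that N3-N5 has made at the transition state of the 4-nitrophenyl member, 24%, is larger than that at the transition state of the methyl member, 18%.

How evenly do the two new bonds change? The synchronicity at the transition state of the methyl member, 0.70, is smaller than that at the transition state of the 4-nitrophenyl member, 0.82.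

Then the end of the step, the finished ring with its group on N2: the reaction energy in electronic energy between the separate, relaxed molecules of the two sides at ωB97M-V/def2-TZVP//B3LYP-D3(BJ)/def2-SVP in the gas phase for the 4-nitrophenyl member, -35.6 kcal/mol, is higher than that for the methyl member, -43.4 kcal/mol.

One more look at the two barriers: the barrier in electronic energy above the separated molecules at B3LYP-D3(BJ)/def2-SVP in the gas phase for the 4-nitrophenyl member, 10.2 kcal/mol, is higher than that for the methyl member, 6.2 kcal/mol.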